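Question: for the addition of an imine to an amino-substituted alkyne, how high is the barrier, how long are the two bonds to the migrating hydrogen at the saddle point, and where on the path does that saddle point lie?

The forecaster could see the drawn structures, the list of bonds that change, and the method and medium that were to be used; it could see no energy, no distance and no bond order. The whole step is `[NH:5]=[CH2:6].[NH2:7][C:8]#[CH:3]>>[NH2:5][CH2:6][CH:3]=[C:8]=[NH:7]`. To name the two molecules, partner A is `[CH2:6]=[NH:5]`, which bears N5 and C6, and partner B is `[CH:3]#[C:8][NH2:7]`, which bears C3, N7, C8 and H7. Read off the drawing, C3-C6 forms, H7-N5 forms and N7-H7 breaks. C6-N5 drops to a single bond, C3-C8 drops to a double bond, and N7-C8 rises to a double bond. The product `[NH:7]=[C:8]=[CH:3][CH2:6][NH2:5]` carries a cumulated chain from C3 through C8 to N7 and an aminomethyl arm on C3.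

The forecaster reasoned that the amino group would push electron density onto the terminal alkyne carbon and that the imine carbon would receive the attack. It expected the new carbon-carbon contact to run ahead of the hydrogen transfer. The old bond from nitrogen to hydrogen should therefore be stretched only a little at the saddle point, and the new contact of that hydrogen with the imine nitrogen should still be long. The forecaster thought that the polar pairing and a release of energy over the step would keep the barrier moderate. With one change partly made and the other incomplete, it expected the saddle point to lie midway along the path.

Now to the optimised saddle point, where the reacting atoms close a ring of six. The migrating hydrogen comes up first, and the structure shows an H7-N5 distance of 1.26 Å at the transition state. On that contact, the forecast of 1.42 Å for H7-N5 was 0.16 Å too long. The bond that the hydrogen is leaving appears with an N7-H7 distance of 1.32 Å. The forecast of 1.12 Å for N7-H7 was 0.20 Å too short. The carbon-carbon contact has a C3-C6 distance of 2.38 Å.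

How far has each bond come? A convention is needed here: charges are IAO charges and bond orders are Wiberg bond orders in the IAO basis, at B3LYP-D3(BJ)/def2-SVP. By that count, C3-C6 stands at 26% of its change in bond order at the transition state, while H7-N5 stands at 48% of its change in bond order and N7-H7 stands at 50% of its change in bond order. The forecast that the carbon-carbon contact would run ahead of the hydrogen transfer does not hold. The vibration that carries the system over the top has a single imaginary frequency of 1283i cm-1. Over all of them, on average the three forming and breaking bonds stand at 41% of their change in bond order at the transition state. As to the place of the saddle point on the path, the blind forecast that the transition state would be central holds: the transition state is central.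

The height remains. For the energies, unless something else is named, an energy here is an electronic energy at ωB97M-V/def2-TZVP on geometries from B3LYP-D3(BJ)/def2-SVP in the gas phase, and a barrier is counted from the separated molecules. The calculation gives a barrier of 15.8 kcal/mol in electronic energy above the separated molecules at ωB97M-V/def2-TZVP//B3LYP-D3(BJ)/def2-SVP in the gas phase. Against this number, the blind forecast of 17.0 kcal/mol for the barrier in electronic energy above the separated molecules at ωB97M-V/def2-TZVP//B3LYP-D3(BJ)/def2-SVP in the gas phase was 1.2 kcal/mol too high, which counts as a hit.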